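`C[C@@:2]12CC[C@@H:4]([CH:8]=[N:1]1)[N:7]=[N:5]2`

Take C2-N5 and N7-C4, the bonds you have to watch in this step, and find them in the drawing: `C[C@@:2]12CC[C@@H:4]([CH:8]=[N:1]1)[N:7]=[N:5]2>>C[C:2]1=[N:1][CH:8]=[CH:4]CC1.[N:7]#[N:5]`. The step drawn here, read from left to right, is a retro-Diels-Alder loss of dinitrogen from the bicyclic adduct of an azine and an alkene. What is the reactant? You are looking at a bicycle with two bridgehead carbons, C2 and C4, joined by three bridges of two atoms each: two methylene groups, the imine pair N1 and C8, and the azo pair N5 and N7. C2 bears the methyl group. What has to break? C2-N5 and N7-C4 break, and the azo bridge leaves whole. What has to be made? You join no new pair of atoms: C2-N1 rises to a double bond, C4-C8 rises to a double bond, C8-N1 drops to a single bond, and N5-N7 becomes the triple bond of dinitrogen. The new product ring has six members, and C2 is now an imine carbon bearing the methyl group. On geometries from B3LYP-D3(BJ)/def2-SVP throughout: electronic energies in the gas phase, with barriers from the reactant at its lowest located minimum. This step's barrier is 9.5 kcal/mol at M06-2X/def2-TZVP and 10.8 kcal/mol at ωB97M-V/def2-TZVP: it moves by +1.3 kcal/mol. Its class, 376 steps computed alike, has a median of +1.3 kcal/mol for that change, with eight of ten from +1.2 kcal/mol to +1.5 kcal/mol: this step lies inside that span. What carries over to a next step computed alike is the barrier at M06-2X/def2-TZVP plus the class's median, with an allowance of 0.2 kcal/mol, as an estimate of the barrier at ωB97M-V/def2-TZVP: in the class itself that held for eight of ten or more of the steps. Left as it stands, this step's 9.5 kcal/mol at M06-2X/def2-TZVP lies 1.3 kcal/mol from its barrier at ωB97M-V/def2-TZVP; adding the median gives 10.8 kcal/mol and leaves 0.0 kcal/mol: within the allowance. This step is one of the 376 steps counted.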